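Study note on one step: `CC(=O)[N-:1]/[N+:9](C)=[N:6]/C(F)(F)F.N#CC[C:3]#[CH:5]>>CC(=O)[N:1]1[N:9](C)[N:6](C(F)(F)F)[CH:5]=[C:3]1CC#N`.

On seeing these structures, the forecaster reasoned that the two ends of the three-nitrogen chain should behave differently. The step drawn here, read from left to right, is a 1,3-dipolar cycloaddition of an azimine to an alkyne. Partner A is `CC(=O)[N-:1]/[N+:9](C)=[N:6]/C(F)(F)F`, which bears N1, N6 and N9, and partner B is `[CH:5]#[C:3]CC#N`, which bears C3 and C5.

Reading the drawing: N9 stands in the middle of the chain with a methyl group and the formal positive charge. N1 carries the acetyl group and the formal negative charge, and N6 carries the trifluoromethyl group. On the alkyne, C5 is the terminal carbon with its hydrogen, and C3 carries the cyanomethyl group. N6-C5 and N1-C3 form, and a five-membered ring closes through N1, N9, N6, C5 and C3.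

Back to the forecaster's reasoning. The forecaster reasoned that the acetyl group should pull the negative charge into its carbonyl and leave N1 less nucleophilic. It reasoned that the trifluoromethyl group should make N6 the more electrophilic end. The forecaster judged the alkyne essentially unactivated because a methylene should insulate its cyano group. The forecaster assumed that the larger occupied-orbital coefficient should sit on the terminal carbon C5. It expected N6 to reach for C5 and the N1-C3 contact to lag. The forecaster concluded that N6-C5 should be clearly shorter than N1-C3 at the transition state.

For the barrier, two opposing effects were weighed. The forecaster thought that the full positive charge on N9 and easily pyramidalized end nitrogens should make an azimine reactive. It expected the acetyl group to temper this and the alkyne to react poorly. The forecaster judged that these effects should roughly balance in the barrier counted from the complex of the two molecules. The forecaster concluded from its guessed lengths that the transition state should be central, neither early nor late.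

Now to the calculation, starting with the new bonds at the saddle point. The optimised structure has N6-C5 at 2.15 Å at the transition state, and the forecast of 2.15 Å for N6-C5 was exactly right, which counts as a hit. The second new bond comes out with N1-C3 at 2.18 Å; the forecast of 2.35 Å for N1-C3 was 0.17 Å too long. For scale, the closed ring has N6-C5 at 1.44 Å at the product end of the path and N1-C3 at 1.43 Å.

Next, how far the bonding has moved at that point. The bond orders are of Wiberg's kind, in the IAO basis and the charges are IAO charges, at B3LYP-D3(BJ)/def2-SVP. The new bonds carry N6-C5 with a bond order of 0.33 at the transition state and N1-C3 with a bond order of 0.30. The bonds of the nitrogen chain and the alkyne have N6-N9 with a bond order of 1.27, N1-N9 with a bond order of 1.31 and C5-C3 with a bond order of 2.49. The computed structure has a synchronicity of 0.95 at the transition state. The path has a single stage, and along the path N6-C5 and N1-C3 change together. At the transition state, N6-C5 and N1-C3 are about equally far along. In percentages, N6-C5 stands at 32% of its change in bond order at the transition state, and N1-C3 stands at 29% of its change in bond order. The two forming bonds have made 30% of their change in bond order on average; the blind forecast that the transition state would be central does not hold: this is an early transition state.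

On the orbital side, the gap from the HOMO of partner A to the LUMO of partner B at B3LYP-D3(BJ)/def2-SVP, 7.4 eV, is larger than the gap from the HOMO of partner B to the LUMO of partner A at B3LYP-D3(BJ)/def2-SVP, 5.7 eV.

Energies come last. Unless something else is named, an energy here is an electronic energy at ωB97M-V/def2-TZVP on geometries from B3LYP-D3(BJ)/def2-SVP in the gas phase, and a barrier is counted from the complex of the two partners. Bending both molecules into their saddle-point shapes has a price, and their contact there pays some of it back. The 15.2 kcal/mol of electronic energy to distort partner A, the 9.2 kcal/mol of electronic energy to distort partner B and the electronic interaction energy of -20.9 kcal/mol between them add up to the barrier of 3.5 kcal/mol in electronic energy above the separated molecules at B3LYP-D3(BJ)/def2-SVP in the gas phase. Over the whole path the calculation has a -59.6 kcal/mol reaction energy in electronic energy between the minima at the two ends of the path at ωB97M-V/def2-TZVP//B3LYP-D3(BJ)/def2-SVP in the gas phase. For the climb itself, the step needs a 19.7 kcal/mol barrier in electronic energy above the complex of the two partners at ωB97M-V/def2-TZVP//B3LYP-D3(BJ)/def2-SVP in the gas phase; the blind forecast of 16.0 kcal/mol for the barrier in electronic energy above the complex of the two partners at ωB97M-V/def2-TZVP//B3LYP-D3(BJ)/def2-SVP in the gas phase was 3.7 kcal/mol too low.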